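How does `C[N-:6][N+:9]#[C:7]c1ccc(F)cc1` add across `N#C[C:3](C#N)=[CH2:4]`, and which end of the one goes to which end of the other?

Start with what the drawing gives you. The dipole is a chain of three reacting atoms, N6, N9 and C7. N6 carries a methyl group and the formal negative charge, N9 sits in the middle with the formal positive charge, and C7 carries the fluorophenyl ring. The other molecule has a carbon-carbon double bond between C3 and C4. C3 bears two cyano groups, and C4 is a bare methylene end with two hydrogens.

Each end of the chain needs a partner, and the ring drawn in the product has five atoms: N6, N9, C7, C3 and C4. C3-C4 drops to a single bond, and C7-N9 from a triple to a double bond, on either path. There are two ways of pairing the ends, and each forms two bonds. In the substituted carbon at carbon path, C7-C3 and N6-C4 form, and the product is `C[N:6]1[CH2:4][C:3](C#N)(C#N)[C:7](c2ccc(F)cc2)=[N:9]1`, with both cyano groups on the ring carbon next to C7. In the substituted carbon at nitrogen path, C7-C4 and N6-C3 form, and the product is `C[N:6]1[N:9]=[C:7](c2ccc(F)cc2)[CH2:4][C:3]1(C#N)C#N`, with both cyano groups on the ring carbon next to N6.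

The forecaster reasoned that the dipole would be nucleophilic mostly at C7. The forecaster argued that the two cyano groups would pull density from C4 and make it the electrophilic end. It reasoned that C3 would be the best place for negative charge to settle. The forecaster thought that joining C7 to C3 would push density onto an already electron-poor carbon. The forecaster expected that the substituted carbon at nitrogen path would have the lower barrier. The forecaster judged that the gap between the two paths would be a clear one.

Energies are given in electronic energy at ωB97M-V/def2-TZVP//B3LYP-D3(BJ)/def2-SVP in the gas phase, unless something else is named, and a barrier is counted from the separated molecules. The blind forecast that the substituted carbon at nitrogen path would have the lower barrier does not hold: the barrier in electronic energy above the separated molecules at ωB97M-V/def2-TZVP//B3LYP-D3(BJ)/def2-SVP in the gas phase on the substituted carbon at carbon path, -7.6 kcal/mol, is lower than that on the substituted carbon at nitrogen path, -5.6 kcal/mol. As for the size of the gap, the blind forecast of 4.0 kcal/mol for the gap by which the substituted carbon at nitrogen path would lie below the other, both barriers taken in electronic energy above the separated molecules at ωB97M-V/def2-TZVP//B3LYP-D3(BJ)/def2-SVP in the gas phase, came out 6.0 kcal/mol too large.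

Now to the saddle points themselves. By bond order is meant the Wiberg bond order in the IAO basis, at B3LYP-D3(BJ)/def2-SVP. The calculation finds 2.72 Å for C7-C3 and 2.11 Å for N6-C4 at the transition state of the substituted carbon at carbon path. N6-C4 has made 25% of its change in bond order, and C7-C3 has made 6% of its change in bond order. N6-C4 is further along than C7-C3 at the transition state of the substituted carbon at carbon path.

Next comes the other pairing, C7 with C4 and N6 with C3. The optimised structure has 2.33 Å for C7-C4 and 2.83 Å for N6-C3 at the transition state of the substituted carbon at nitrogen path. C7-C4 has made 15% of its change in bond order, and N6-C3 has made 4% of its change in bond order.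

Where on the way to the products do these two saddle points lie? The transition state is early in both paths.

Side by side, the barrier in electronic energy above the separated molecules at ωB97M-V/def2-TZVP//B3LYP-D3(BJ)/def2-SVP in the gas phase of the substituted carbon at carbon path lies 2.0 kcal/mol below that of the substituted carbon at nitrogen path. The substituted carbon at carbon path is favoured over the substituted carbon at nitrogen path, of the paths computed.

And the two products? The reaction energy in electronic energy between the separate, relaxed molecules of the two sides at ωB97M-V/def2-TZVP//B3LYP-D3(BJ)/def2-SVP in the gas phase on the substituted carbon at nitrogen path, -67.3 kcal/mol, is lower than that on the substituted carbon at carbon path, -66.1 kcal/mol.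

How much does the gap hang on the method? The barrier in electronic energy above the separated molecules at B3LYP-D3(BJ)/def2-SVP in the gas phase on the substituted carbon at nitrogen path, -10.4 kcal/mol, and that on the substituted carbon at carbon path, -11.3 kcal/mol, are about the same.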